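The azide `O=[N+]([O-])c1ccc([N:9]=[N+:2]=[N-:6])cc1` carries on N9 a benzene ring with a nitro group in the para position. In the alkyne `FC(F)C[C:7]#[CH:5]`, C5 bears a hydrogen atom and C7 bears a difluoroethyl chain. These two molecules give the product `O=[N+]([O-])c1ccc(-[n:9]2[cH:5][c:7](CC(F)F)[n:6][n:2]2)cc1`, which holds a five-membered ring. As drawn, from left to right, this step is a 1,3-dipolar cycloaddition of an azide to an alkyne. Two bonds form, N9-C5 and N6-C7.

From the structures alone, the forecaster reasoned that the nitrophenyl group on N9 should lower the empty orbitals of the azide. It thought the methylene group would shield the triple bond from the difluoroethyl chain. It reasoned that neither partner would be strongly polarised toward the other and that the orbitals would match poorly. The forecaster concluded that the nitro group should ease the addition only slightly. The forecaster expected a strongly exothermic reaction, because the high-energy azide arrangement and the triple bond would give way to a triazole with two new bonds.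

How high is the climb? For the energies, here the level is ωB97M-V/def2-TZVP//B3LYP-D3(BJ)/def2-SVP in the gas phase, energies are told in electronic energy and a barrier is measured from the separated molecules, save where something else is named. The calculation arrives at a barrier that comes to 19.9 kcal/mol above the separated molecules, in electronic energy at ωB97M-V/def2-TZVP//B3LYP-D3(BJ)/def2-SVP in the gas phase. On the height of this saddle point, the blind forecast of 23.0 kcal/mol for the barrier in electronic energy above the separated molecules at ωB97M-V/def2-TZVP//B3LYP-D3(BJ)/def2-SVP in the gas phase lies 3.1 kcal/mol over the calculated value.

Zero-point energy enters first, with a barrier that comes to 20.5 kcal/mol above the separated molecules, in electronic energy with zero-point energy at ωB97M-V/def2-TZVP//B3LYP-D3(BJ)/def2-SVP in the gas phase. Going from electronic energy to electronic energy with zero-point energy at B3LYP-D3(BJ)/def2-SVP in the gas phase moves the barrier, counted from the separated molecules, by 0.6 kcal/mol: the two values count as about the same. Enthalpy comes next, with a barrier that comes to 20.3 kcal/mol above the separated molecules, in enthalpy at ωB97M-V/def2-TZVP//B3LYP-D3(BJ)/def2-SVP in the gas phase. Going from electronic energy to enthalpy at B3LYP-D3(BJ)/def2-SVP in the gas phase moves the barrier, counted from the separated molecules, by 0.4 kcal/mol: the two values count as about the same.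

The quantity that enters a rate constant is the difference between the saddle point and the starting molecules at a given temperature and standard state, with thermal motion counted in. The harmonic treatment yields a barrier that comes to 31.2 kcal/mol above the separated molecules, in free energy (harmonic, 1 atm) at ωB97M-V/def2-TZVP//B3LYP-D3(BJ)/def2-SVP in the gas phase. Going from electronic energy to free energy (harmonic, 1 atm) at B3LYP-D3(BJ)/def2-SVP in the gas phase raises the barrier, counted from the separated molecules, by 11.3 kcal/mol. The low-mode treatment gives a barrier that comes to 33.5 kcal/mol above the separated molecules, in free energy (low modes after Grimme, 1 atm) at ωB97M-V/def2-TZVP//B3LYP-D3(BJ)/def2-SVP in the gas phase. Going from electronic energy to free energy (low modes after Grimme, 1 atm) at B3LYP-D3(BJ)/def2-SVP in the gas phase raises the barrier, counted from the separated molecules, by 13.6 kcal/mol. The standard state is the last variable, with a barrier that comes to 29.3 kcal/mol above the separated molecules, in free energy (harmonic, 1 M) at ωB97M-V/def2-TZVP//B3LYP-D3(BJ)/def2-SVP in the gas phase and a barrier that comes to 31.6 kcal/mol above the separated molecules, in free energy (low modes after Grimme, 1 M) at ωB97M-V/def2-TZVP//B3LYP-D3(BJ)/def2-SVP in the gas phase.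

The geometries can stay as they are while the method varies. With the saddle point and the minima on both sides kept as optimised at B3LYP-D3(BJ)/def2-SVP, the barrier in electronic energy above the separated molecules in the gas phase comes to 13.5 kcal/mol at B3LYP-D3(BJ)/def2-SVP, 12.2 kcal/mol at B3LYP-D3(BJ)/6-31G(d), 22.6 kcal/mol at M06-2X/def2-TZVP and 19.9 kcal/mol at ωB97M-V/def2-TZVP. Measured against the optimisation level itself, going from B3LYP-D3(BJ)/def2-SVP to B3LYP-D3(BJ)/6-31G(d)//B3LYP-D3(BJ)/def2-SVP, in electronic energy in the gas phase, lowers the barrier, counted from the separated molecules, by 1.3 kcal/mol. In the other direction, going from B3LYP-D3(BJ)/def2-SVP to M06-2X/def2-TZVP//B3LYP-D3(BJ)/def2-SVP, in electronic energy in the gas phase, raises the barrier, counted from the separated molecules, by 9.1 kcal/mol.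

The step then reaches its product. The path shows a reaction energy of -68.4 kcal/mol between the minima at the two ends of the path, in electronic energy at ωB97M-V/def2-TZVP//B3LYP-D3(BJ)/def2-SVP in the gas phase. The optimisation level gives a reaction energy of -66.8 kcal/mol between the minima at the two ends of the path, in electronic energy at B3LYP-D3(BJ)/def2-SVP in the gas phase. The two sides show a reaction energy of -72.1 kcal/mol between the separate, relaxed molecules of the two sides, in electronic energy at ωB97M-V/def2-TZVP//B3LYP-D3(BJ)/def2-SVP in the gas phase. The blind forecast of -60.0 kcal/mol for the reaction energy in electronic energy between the separate, relaxed molecules of the two sides at ωB97M-V/def2-TZVP//B3LYP-D3(BJ)/def2-SVP in the gas phase lies 12.1 kcal/mol over the calculated value.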